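Question: what barrier does the step below have at each of four levels of theory, and what shift separates each of them from the level of the geometry?

In the step as drawn, `C=C/[CH:4]=[C:2](C(=O)N(C)C)\[CH:1]=[CH:3]/[CH3:8]>>C=C[CH2:4]/[C:2](C(=O)N(C)C)=[CH:1]\[CH:3]=[CH2:8]`, the dimethylamide group sits on C2, a vinyl group sits on C4, and C8 is the methyl carbon on C3 that carries H8. The reacting atoms form one chain: C4 is double-bonded to C2, C2 is joined to C1, C1 is double-bonded to C3, and C3 is joined to C8. H8 starts at one end of this chain and stands at the other end in the product, where C8 has become a methylene end. The dimethylamide group stays on C2 and the vinyl group stays on C4. H8-C8 breaks and H8-C4 forms. C2-C4 drops to a single bond and C3-C1 drops to a single bond, while C1-C2 rises to a double bond and C8-C3 rises to a double bond.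

As drawn, from left to right, this step is a [1,5]-sigmatropic hydrogen shift.

Three questions stand open. How high is the saddle point above the reactant? What energy separates the two minima? And how far do these numbers differ from level to level?

The saddle point and the minima on both sides were optimised at B3LYP-D3(BJ)/def2-SVP in the gas phase, and each further level is a single point on those structures. For the energies, the level is B3LYP-D3(BJ)/def2-SVP in the gas phase, the energies are given in electronic energy and a barrier is counted from the reactant at its lowest located minimum, unless something else is named. On these structures the calculation gives a barrier of 38.1 kcal/mol at B3LYP-D3(BJ)/def2-SVP in the gas phase, in electronic energy, above the reactant at its lowest located minimum. The two minima are separated by a reaction energy of 5.2 kcal/mol at B3LYP-D3(BJ)/def2-SVP in the gas phase, in electronic energy, between the reactant and the product, each at its lowest located minimum.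

The single points come next, one basis set after another. The first yields a barrier of 40.5 kcal/mol at M06-2X/6-311+G(d,p)//B3LYP-D3(BJ)/def2-SVP in the gas phase, in electronic energy, above the reactant at its lowest located minimum. For the two minima, this single point returns a reaction energy of 4.0 kcal/mol at M06-2X/6-311+G(d,p)//B3LYP-D3(BJ)/def2-SVP in the gas phase, in electronic energy, between the reactant and the product, each at its lowest located minimum. From B3LYP-D3(BJ)/def2-SVP to M06-2X/6-311+G(d,p)//B3LYP-D3(BJ)/def2-SVP the barrier, counted from the reactant at its lowest located minimum, rises by 2.4 kcal/mol; both barriers are in electronic energy in the gas phase.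

The next single point has a different basis set and yields a barrier of 40.9 kcal/mol at M06-2X/def2-TZVP//B3LYP-D3(BJ)/def2-SVP in the gas phase, in electronic energy, above the reactant at its lowest located minimum. The two minima now stand apart by a reaction energy of 4.1 kcal/mol at M06-2X/def2-TZVP//B3LYP-D3(BJ)/def2-SVP in the gas phase, in electronic energy, between the reactant and the product, each at its lowest located minimum. From B3LYP-D3(BJ)/def2-SVP to M06-2X/def2-TZVP//B3LYP-D3(BJ)/def2-SVP the barrier, counted from the reactant at its lowest located minimum, rises by 2.8 kcal/mol; both barriers are in electronic energy in the gas phase.

The last single point has a different functional on the first basis set and yields a barrier of 40.1 kcal/mol at ωB97X-D/6-311+G(d,p)//B3LYP-D3(BJ)/def2-SVP in the gas phase, in electronic energy, above the reactant at its lowest located minimum. For the two minima, the calculation returns a reaction energy of 3.6 kcal/mol at ωB97X-D/6-311+G(d,p)//B3LYP-D3(BJ)/def2-SVP in the gas phase, in electronic energy, between the reactant and the product, each at its lowest located minimum. From B3LYP-D3(BJ)/def2-SVP to ωB97X-D/6-311+G(d,p)//B3LYP-D3(BJ)/def2-SVP the barrier, counted from the reactant at its lowest located minimum, rises by 2.0 kcal/mol; both barriers are in electronic energy in the gas phase.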